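`C[NH:4][C:8](=[O:1])[CH:3](N)[CH:7]=O`

Student: How high is the barrier of this fragmentation, and how does the number move when the level of theory is changed?

Tutor: Begin with the ring in which the bonds change. At the saddle point the reacting atoms form a ring of four atoms: N4, C8, C3 and C7. You can find them in the labelled reactant `C[NH:4][C:8](=[O:1])[CH:3](N)[CH:7]=O`. N4 is the amide nitrogen and carries a methyl group. C8 is the amide carbonyl carbon, with O1 on it. C3 is the carbon next to it and bears the amino group. C7 is the aldehyde carbon attached to C3.

Now read what has to happen. The products are `N[CH:3]=[C:8]=[O:1]` and `C[NH:4][CH:7]=O`. In the formamide product, N4 is joined to C7, so N4-C7 forms. The aldehyde carbon leaves its old neighbour, so C3-C7 breaks. The nitrogen leaves the amide carbonyl, so N4-C8 breaks. What stays is the fragment of C3, C8 and O1, and in it C3-C8 rises to a double bond. In effect the formyl group passes from C3 to N4, and the molecule comes apart into two.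

Three questions are open. How high is the saddle point above the reactant minimum? What do the other levels give for the same step? By how much does each of them differ from the level of the geometry?

A word on the convention comes before any energy: what follows is electronic energy at B3LYP-D3(BJ)/def2-SVP in the gas phase wherever nothing else is named, with each barrier counted from the minimum at the reactant end of the path. The saddle point and the minima on both sides were optimised there, and every other level is a single point on those structures. For the climb itself the calculation gives a barrier of 50.3 kcal/mol in electronic energy above the minimum at the reactant end of the path at B3LYP-D3(BJ)/def2-SVP in the gas phase.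

Now the other levels, one functional after another. With the same functional and basis set, the calculation gives a barrier of 51.4 kcal/mol in electronic energy above the minimum at the reactant end of the path at B3LYP/def2-SVP//B3LYP-D3(BJ)/def2-SVP in the gas phase. The next functional, with its other basis set, yields a barrier of 52.0 kcal/mol in electronic energy above the minimum at the reactant end of the path at M06-2X/def2-TZVP//B3LYP-D3(BJ)/def2-SVP in the gas phase. The third yields a barrier of 53.2 kcal/mol in electronic energy above the minimum at the reactant end of the path at ωB97M-V/def2-TZVP//B3LYP-D3(BJ)/def2-SVP in the gas phase.

The reaction energies get a paragraph of their own. At the geometry's own level the calculation gives a reaction energy of 20.8 kcal/mol in electronic energy between the minima at the two ends of the path at B3LYP-D3(BJ)/def2-SVP in the gas phase. In the same order as above, the others give a reaction energy of 19.7 kcal/mol in electronic energy between the minima at the two ends of the path at B3LYP/def2-SVP//B3LYP-D3(BJ)/def2-SVP in the gas phase, a reaction energy of 20.3 kcal/mol in electronic energy between the minima at the two ends of the path at M06-2X/def2-TZVP//B3LYP-D3(BJ)/def2-SVP in the gas phase and a reaction energy of 21.3 kcal/mol in electronic energy between the minima at the two ends of the path at ωB97M-V/def2-TZVP//B3LYP-D3(BJ)/def2-SVP in the gas phase.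

Only the shifts in the barrier are left, again in the same order. According to the calculation, going from B3LYP-D3(BJ)/def2-SVP to B3LYP/def2-SVP//B3LYP-D3(BJ)/def2-SVP, in electronic energy in the gas phase, raises the barrier, counted from the minimum at the reactant end of the path, by 1.1 kcal/mol. For the second functional, going from B3LYP-D3(BJ)/def2-SVP to M06-2X/def2-TZVP//B3LYP-D3(BJ)/def2-SVP, in electronic energy in the gas phase, raises the barrier, counted from the minimum at the reactant end of the path, by 1.7 kcal/mol. For the third, going from B3LYP-D3(BJ)/def2-SVP to ωB97M-V/def2-TZVP//B3LYP-D3(BJ)/def2-SVP, in electronic energy in the gas phase, raises the barrier, counted from the minimum at the reactant end of the path, by 2.9 kcal/mol.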